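Let us read what is on the board, `Cl[C:4]1=[C:1](c2ccccc2)[CH2:5][C:9](=[O:2])[CH2:8]1>>[O+:2]#[C-:9].Cl[C:4](=[CH2:8])[C:1](c1ccccc1)=[CH2:5]`, and take the left side atom by atom. C9 carries the carbonyl oxygen O2 and stands between two methylene groups, C5 and C8. C5 is joined to C1, and C1 bears the phenyl group. C8 is joined to C4, and C4 bears the chlorine. C4 and C1 share the double bond of the ring, and the ring as drawn has five atoms, so the carbonyl carbon and the substituted double bond lie on opposite sides of it.

Now compare the right side. C8-C9 breaks and C5-C9 breaks. C9 and O2 leave as carbon monoxide. C8-C4 and C1-C5 each rise to a double bond and C9-O2 rises to a triple bond, while C4-C1 drops to a single bond. The chlorine stays on C4 and the phenyl group stays on C1.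

As drawn, from left to right, this step is a cheletropic loss of carbon monoxide from a cyclic ketone to a diene.

The saddle point and the minima on both sides were optimised at B3LYP-D3(BJ)/def2-SVP, and every other level here is a single point on those geometries. How high is the barrier at each level? How far does the number differ from one level to the next? And what energy separates the two sides? For the whole discussion, unless something else is named, an energy here is an electronic energy at B3LYP-D3(BJ)/def2-SVP in the gas phase, and a barrier is counted from the reactant at its lowest located minimum.

We take the shifts before the barriers, starting from the geometry's own level. First comes a level with another basis set. In electronic energy in the gas phase, the change from B3LYP-D3(BJ)/def2-SVP to B3LYP/6-31G(d)//B3LYP-D3(BJ)/def2-SVP moves the barrier, counted from the reactant at its lowest located minimum, by 0.5 kcal/mol, which counts as about the same (this shift includes the effect of dropping the dispersion correction). The same basis set appears once more. In electronic energy in the gas phase, the change from B3LYP-D3(BJ)/def2-SVP to B3LYP-D3(BJ)/6-31G(d)//B3LYP-D3(BJ)/def2-SVP lowers the barrier, counted from the reactant at its lowest located minimum, by 2.1 kcal/mol. Now a second functional enters. In electronic energy in the gas phase, the change from B3LYP-D3(BJ)/def2-SVP to M06-2X/6-311+G(d,p)//B3LYP-D3(BJ)/def2-SVP lowers the barrier, counted from the reactant at its lowest located minimum, by 1.4 kcal/mol. That functional returns with another basis set. In electronic energy in the gas phase, the change from B3LYP-D3(BJ)/def2-SVP to M06-2X/def2-TZVP//B3LYP-D3(BJ)/def2-SVP moves the barrier, counted from the reactant at its lowest located minimum, by 0.9 kcal/mol, which counts as about the same. This basis set then carries a third functional. In electronic energy in the gas phase, the change from B3LYP-D3(BJ)/def2-SVP to ωB97M-V/def2-TZVP//B3LYP-D3(BJ)/def2-SVP moves the barrier, counted from the reactant at its lowest located minimum, by 0.9 kcal/mol, which counts as about the same.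

Now we write up the barriers themselves, in the same order of levels. With the saddle point and the minima on both sides kept as optimised at B3LYP-D3(BJ)/def2-SVP, the barrier in electronic energy above the reactant at its lowest located minimum in the gas phase comes to 56.6 kcal/mol at B3LYP-D3(BJ)/def2-SVP, 56.1 kcal/mol at B3LYP/6-31G(d), 54.5 kcal/mol at B3LYP-D3(BJ)/6-31G(d), 55.2 kcal/mol at M06-2X/6-311+G(d,p), 55.7 kcal/mol at M06-2X/def2-TZVP and 57.5 kcal/mol at ωB97M-V/def2-TZVP.

The remaining question concerns the two ends of the step: the ketone on the left, and carbon monoxide with the diene on the right. For the step as drawn, the calculation gives a reaction energy in electronic energy between the separate, relaxed molecules of the two sides at B3LYP-D3(BJ)/def2-SVP in the gas phase that comes to 32.5 kcal/mol. Beside it we write a reaction energy in electronic energy between the separate, relaxed molecules of the two sides at B3LYP/6-31G(d)//B3LYP-D3(BJ)/def2-SVP in the gas phase that comes to 28.9 kcal/mol. Next on the board stands a reaction energy in electronic energy between the separate, relaxed molecules of the two sides at B3LYP-D3(BJ)/6-31G(d)//B3LYP-D3(BJ)/def2-SVP in the gas phase that comes to 31.9 kcal/mol. The second functional brings a reaction energy in electronic energy between the separate, relaxed molecules of the two sides at M06-2X/6-311+G(d,p)//B3LYP-D3(BJ)/def2-SVP in the gas phase that comes to 25.0 kcal/mol. We add a reaction energy in electronic energy between the separate, relaxed molecules of the two sides at M06-2X/def2-TZVP//B3LYP-D3(BJ)/def2-SVP in the gas phase that comes to 24.8 kcal/mol. Closing the list is a reaction energy in electronic energy between the separate, relaxed molecules of the two sides at ωB97M-V/def2-TZVP//B3LYP-D3(BJ)/def2-SVP in the gas phase that comes to 25.8 kcal/mol.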